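Which bonds have to be made and broken in `CC[C:5](CC)([CH2:6]C)[S@@:2](C)=[O:4]>>CC[C:5](CC)=[CH:6]C.C[S:2][OH:4]`? H6-O4 has to be made, while H6-C6 and C5-S2 have to be broken. As drawn, from left to right, this step is a sulfoxide syn elimination. What is the reactant? It is `CC[C:5](CC)([CH2:6]C)[S@@:2](C)=[O:4]`, and its sulfur, S2, carries a methyl group, the oxygen O4 and the carbon C5, with S2 drawn as a stereocentre. What sits on C5? You find two ethyl groups and C6, the methylene carbon of a third ethyl group, and C5 bears no hydrogen of its own. C6 carries H6, one further hydrogen and a methyl group. H6 passes from C6 to O4. What do the two carbons become? C6-C5 rises to a double bond in the alkene `C[CH:6]=[C:5](CC)CC`, where C5 bears two ethyl groups and C6 bears a methyl group and a hydrogen. And the sulfur fragment? You get `C[S:2][OH:4]`, methanesulfenic acid, in which S2 bears the methyl group and a single bond to O4, and O4 bears the former H6.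

As its zero a barrier has the reactant at its lowest located minimum; nothing was optimised in a solvent model: the gas-phase geometries are kept, and the energy in such a model is computed on them as they are; all barriers rest on electronic energies from B3LYP-D3(BJ)/def2-SVP. The barrier of this step is 22.7 kcal/mol in a conductor-like polarizable continuum model of acetonitrile, 22.0 kcal/mol in the SMD (solvation model based on density) continuum model of acetonitrile: the change of model shifts the barrier by -0.7 kcal/mol. Looking at all 117 counted steps of this class, a median shift of -0.7 kcal/mol is found, and a span of -1.0 kcal/mol to -0.4 kcal/mol for eight of ten; this step, itself counted, lies within that span. For a further step that belongs to this class, take 0.7 kcal/mol off its barrier in the conductor-like model of acetonitrile to estimate the one in the SMD model of acetonitrile, the margin being 0.3 kcal/mol, the span's greatest distance from the median; no error of a continuum model is in that margin, only the spread of the shift. For the step at hand, 22.7 kcal/mol less 0.7 kcal/mol gives 22.0 kcal/mol, the very value computed in the SMD model of acetonitrile, to the tenth; with nothing taken off the gap would be 0.7 kcal/mol. On the same geometries the more reliable ωB97M-V/def2-TZVP puts this step's gas-phase barrier 11.7 kcal/mol higher than B3LYP-D3(BJ)/def2-SVP does.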